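In `CC(C)C[C:9](=[CH2:4])[CH2:8][N+:6](C)(C)[O-:7]>>CC(C)C[C:9]([CH2:4][O:7][N:6](C)C)=[CH2:8]`, C9 carries an isobutyl group and two methylene carbons, C4 and C8. On the left of the arrow C4 is joined to C9 by a double bond and C8 by a single bond. C8 is bonded to N6, which carries two methyl groups and O7. N6 bears a formal positive charge and O7 a formal negative charge. The atoms C4, C9, C8, N6 and O7 make a chain of five. On the right of the arrow O7 is bonded to C4, N6 still carries its two methyl groups and O7, and C9 is double-bonded to C8. The isobutyl group stays on C9 on both sides, and the product carries no formal charges.

C4-O7 forms and C8-N6 breaks. C9-C8 rises to a double bond, and C4-C9 drops to a single bond. The step drawn here, read from left to right, is a [2,3]-Meisenheimer rearrangement of an allylic amine oxide.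

The two bonds to watch are C4-O7 and C8-N6. Every point on the path carries an energy and a bond order for each of them. For everything below, the level is B3LYP-D3(BJ)/def2-SVP in the gas phase, the energies are given in electronic energy and a barrier is counted from the minimum at the reactant end of the path, unless something else is named. The charges are IAO charges and the bond orders are of Wiberg's kind, in the IAO basis.

Look at O7 and C4, and at the bond from C8 to N6. The point at 1% of the stretch of the path in which the bonds change has an electronic energy at B3LYP-D3(BJ)/def2-SVP in the gas phase of 4.9 kcal/mol above the minimum at the reactant end of the path, with 2.73 Å for C4-O7 (bond order 0.04), 1.62 Å for C8-N6 (0.79).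

Where does the transition state lie? 47% of the stretch of the path in which the bonds change lies before the transition state. And by the bond orders? The two forming and breaking bonds have made 45% of their change in bond order at the transition state, on average: by that measure (under 40% early, over 60% late) it is central; where it lies on the way, in per cent of the stretch, is another measure.

How high does it stand? The calculation finds a barrier that comes to 10.7 kcal/mol in electronic energy above the minimum at the reactant end of the path at B3LYP-D3(BJ)/def2-SVP in the gas phase. Right beside it stands a barrier that comes to 21.4 kcal/mol in electronic energy above the minimum at the reactant end of the path at ωB97M-V/def2-TZVP//B3LYP-D3(BJ)/def2-SVP in the gas phase.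

Which of the two bonds has come further at the transition state? C8-N6 is further along than C4-O7 at the transition state.

The same atoms again: C4 and O7, C8 and N6. The point at 50% of the stretch of the path in which the bonds change has an electronic energy at B3LYP-D3(BJ)/def2-SVP in the gas phase of 10.6 kcal/mol above the minimum at the reactant end of the path, with 2.17 Å for C4-O7 (bond order 0.33), 2.19 Å for C8-N6 (0.32). The path goes on beyond the point at 50% of that stretch: the energy there is still 29.1 kcal/mol above the minimum at the product end of the path. The step has a reaction energy that comes to -18.5 kcal/mol in electronic energy between the minima at the two ends of the path at B3LYP-D3(BJ)/def2-SVP in the gas phase.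

Do the two bonds change together or one after the other? Along the path C8-N6 changes before C4-O7. In the calculation, C8-N6 is half changed at 37% of the stretch of the path in which the bonds change, and C4-O7 is half changed at 64% of that stretch.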